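`O=[C:8]1[O:7][C@@H:2]2[CH:3]=[CH:4][C@@:10]1(F)[CH:1]=[C:5]2C1CC1>>O=[C:8]=[O:7].F[c:10]1[cH:4][cH:3][cH:2][c:5](C2CC2)[cH:1]1`

`O=[C:8]1[O:7][C@@H:2]2[CH:3]=[CH:4][C@@:10]1(F)[CH:1]=[CH:5]2>>O=[C:8]=[O:7].F[c:10]1[cH:4][cH:3][cH:2][cH:5][cH:1]1`

The two reactions drawn here belong to one class: read from left to right, each is a retro-Diels-Alder loss of carbon dioxide from the bicyclic adduct of a 2-pyrone and an alkyne.

The cyclopropyl member and the hydrogen member share one bicyclic skeleton. Two bridgehead carbons, C2 and C10, are linked by three bridges of two atoms each: C3 and C4, joined by a double bond; C1 and C5, joined by another double bond; and the lactone bridge O7-C8, in which C8 also carries a carbonyl oxygen. Each pair of bridges closes a six-membered ring. C10 bears a fluorine atom, and C2 a hydrogen atom. In both reactions two bonds break, C10-C8 and C2-O7, and the drawing shows no new connection between atoms. C8, O7 and the carbonyl oxygen leave as carbon dioxide. The carbons C1, C2, C3, C4, C5 and C10 remain as a benzene ring, with the fluorine atom still on C10. The one change lies on C5, which carries a cyclopropyl group in the cyclopropyl member and a hydrogen atom in the hydrogen member. C5 itself loses no bond; it stands next to C2, which loses its bond to O7, and C1 separates it from C10. The ring product of the hydrogen member is fluorobenzene; that of the cyclopropyl member is fluorobenzene with the cyclopropyl group on C5.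

A barrier means, for both members, the height above the reactant at its lowest located minimum; at 1.0 kcal/mol or less a gap counts as too close to call; both media use one set of geometries, optimised in the gas phase; all barriers here are electronic energies from one level, B3LYP-D3(BJ)/def2-SVP. The cyclopropyl member's barrier stands at 14.3 kcal/mol and the hydrogen member's at 13.1 kcal/mol in the gas phase: the hydrogen member has the lower barrier, by 1.2 kcal/mol. The cyclopropyl member comes to a barrier of 13.4 kcal/mol in a conductor-like polarizable continuum model of acetonitrile, the hydrogen member to one of 12.1 kcal/mol; the hydrogen member's is the lower by 1.3 kcal/mol. Between the gas phase and the conductor-like model of acetonitrile the two barriers move by -0.9 kcal/mol (the cyclopropyl member) and -1.0 kcal/mol (the hydrogen member); taken as the hydrogen member's barrier less the cyclopropyl member's, the gap is -1.2 kcal/mol in the gas phase and -1.3 kcal/mol in the conductor-like model of acetonitrile, a move of 0.1 kcal/mol. Across 329 counted pairs of 247 reactions in this class, barriers move by 1.0 kcal/mol in the median, gaps by 0.4 kcal/mol, each taken without its sign; in eight of ten pairs the gap moves by 0.7 kcal/mol at most; where the gap is called in the gas phase, in 129 pairs, the order holds in the conductor-like model of acetonitrile in 109, turns in none and is too close to call in 20; this pair is among those counted. When a further pair of the class is taken up, the gap in the conductor-like model of acetonitrile is estimated as the gap in the gas phase, plus or minus 0.7 kcal/mol in eight cases of ten; a barrier by itself moves by 1.0 kcal/mol in the median, at least twice as far as a gap (0.4 kcal/mol); these numbers are on the change of medium alone, not on how true the continuum model is. Worked on this pair: a move of 0.1 kcal/mol, within the allowance of 0.7 kcal/mol; the hydrogen member has the lower barrier in the gas phase and in the conductor-like model of acetonitrile alike: the order holds.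

How often such an estimate holds was counted on some computed cases of the class; for further cases it may hold less often.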